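`CC(C)[C:7]#[N+:1][O-:4].FC(F)(F)[C:9]#[CH:5]>>CC(C)[c:7]1[n:1][o:4][cH:5][c:9]1C(F)(F)F`

`CC(C)[C:7]#[N+:1][O-:4].c1csc([C:9]#[CH:5])c1>>CC(C)[c:7]1[n:1][o:4][cH:5][c:9]1-c1cccs1`

Each of the two reactions drawn here, read from left to right, is a 1,3-dipolar cycloaddition of a nitrile oxide to an alkyne.

Both reactions share one nitrile oxide, `CC(C)[C:7]#[N+:1][O-:4]`, which bears an isopropyl group on C7. Its atoms C7, N1 and O4 stand in a chain, with a formal positive charge on N1 and a formal negative charge on O4. The partner in each case is a terminal alkyne, whose triple bond joins C5, the carbon that bears hydrogen, to C9. In the trifluoromethyl member and in the 2-thienyl member alike, two bonds form: C7-C9 and O4-C5. No connection between atoms is severed: C7-N1, N1-O4 and C9-C5 all stand in the product ring. The one group that is changed sits directly on C9, an atom at which a new bond forms. In the trifluoromethyl member, `[CH:5]#[C:9]C(F)(F)F`, C9 carries a carbon with three fluorines; in the 2-thienyl member, `[CH:5]#[C:9]c1cccs1`, it carries a thiophene ring, attached through the ring carbon next to sulfur. Each product, `CC(C)[c:7]1[n:1][o:4][cH:5][c:9]1C(F)(F)F` and `CC(C)[c:7]1[n:1][o:4][cH:5][c:9]1-c1cccs1`, is an isoxazole, a ring of five atoms running C7, N1, O4, C5, C9, with the isopropyl group on C7, hydrogen on C5 and the changed group on C9.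

Both members' barriers are counted from the separated molecules; which barrier is the lower is said only for gaps over 1.0 kcal/mol; every barrier below is an electronic energy in the gas phase; the energies at both levels rest on the geometries optimised at B3LYP-D3(BJ)/def2-SVP. At B3LYP-D3(BJ)/def2-SVP the calculation gives 4.7 kcal/mol for the trifluoromethyl member and 10.2 kcal/mol for the 2-thienyl member; between the two lies a gap of 5.5 kcal/mol, the trifluoromethyl member being the lower. At ωB97M-V/def2-TZVP one finds a barrier of 9.5 kcal/mol for the trifluoromethyl member and of 14.4 kcal/mol for the 2-thienyl member; between the two lies a gap of 4.9 kcal/mol, the trifluoromethyl member being the lower. The barriers move by +4.8 kcal/mol for the trifluoromethyl member and by +4.2 kcal/mol for the 2-thienyl member between B3LYP-D3(BJ)/def2-SVP and ωB97M-V/def2-TZVP; taken as the 2-thienyl member's barrier less the trifluoromethyl member's, the gap is +5.5 kcal/mol at B3LYP-D3(BJ)/def2-SVP and +4.9 kcal/mol at ωB97M-V/def2-TZVP, a move of 0.6 kcal/mol. Over 342 counted pairs, made of 234 reactions of this class, a gap moves by 0.3 kcal/mol in the median where a barrier moves by 4.2 kcal/mol (sizes alone), and by 0.9 kcal/mol or less in eight pairs of ten; of the 180 pairs whose gap is called at B3LYP-D3(BJ)/def2-SVP, the order at ωB97M-V/def2-TZVP is the same in 155, the reverse in none and too close to call in 25; the class's count takes in this pair too. When a further pair of the class is taken up, take the gap at B3LYP-D3(BJ)/def2-SVP as the estimate of the gap at ωB97M-V/def2-TZVP, usually to within 0.9 kcal/mol; a barrier by itself moves by 4.2 kcal/mol in the median, at least twice as far as a gap (0.3 kcal/mol); these numbers leave aside how near either level comes to the truth. For this pair the gap's move is 0.6 kcal/mol: within the 0.9 kcal/mol that covers eight cases of ten; the order of the two holds, with the trifluoromethyl member the lower at B3LYP-D3(BJ)/def2-SVP as at ωB97M-V/def2-TZVP.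

How often such an estimate holds was counted on some computed cases of the class; for further cases it may hold less often.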